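`[CoH:1]<-1(<-[C-:2]#[O+])(<-[C-:5]#[O+])(<-[CH2:3]=[CH:4]1CSC1=CC(=O)C(NC[C@@H](CO)O)=CC1=O)<-[C-]#[O+]`

The organic partner is a para-benzoquinone carrying a dihydroxypropylamino group and an allyl sulfide, and the terminal alkene of that allyl sulfide sits side-on on Co1, a cobalt that also holds hydride H1: `[CoH:1]<-1(<-[C-:2]#[O+])(<-[C-:5]#[O+])(<-[CH2:3]=[CH:4]1CSC1=CC(=O)C(NC[C@@H](CO)O)=CC1=O)<-[C-]#[O+]>>[Co:1](<-[C-:5]#[O+])([CH2:3][CH2:4]CSC1=CC(C(=CC1=O)NC[C@@H](CO)O)=O)(<-[C-:2]#[O+])<-[C-]#[O+]`. What happens here is a hydride shift from cobalt to the inner carbon of a bound alkene. In the starting complex Co1 carries three carbon monoxide ligands. The alkene starts lined up with the bond from Co1 to H1. On Co1, C5 starts opposite H1, and at the end it stands beside H1. Behind both energies and geometries stands the neural network potential OrbMol v2; OrbMol v2 aims to copy ωB97M-V/def2-TZVPD, and a small network taught at that level on similar steps corrected geometries and energies alike. All three points were calculated with paired spins, as a singlet.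

The forecaster had the drawing, the kind of step, the method and a note on the starting form, but no number. The forecaster reasoned that the carbon monoxide ligands, strong acceptors, left the metal electron-poor and its bond to H1 weak and rather acidic. It judged that the ligand C5 loosened that bond further. It expected little reorganisation, with the hydrogen only having to swing across to C4. It reasoned that C4 would take the hydrogen while the terminal C3 stayed on the metal, giving an uncrowded primary alkyl. It judged that the side chain with the sulfur and quinone sat away from the metal and would matter little for the barrier. It expected a low barrier and a modestly downhill step, with a strong carbon-hydrogen bond gained and the new C4-H1 bond folding back onto the open site. It pictured the saddle point as early to central, with the metal-hydrogen bond stretched only slightly and C4-H1 still long.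

Now to the outcome. C4-H1 forms while Co1-H1 and Co1-C4 turn into an agostic contact. It is not drawn, but at the end H1 and C4 are still held by Co1, an agostic contact. Co1-H1 passes from 1.48 Å in the starting form to 1.49 Å at the top of the barrier and to 1.76 Å in the final form. C4-H1 moves from 1.65 Å at the top of the barrier to 1.16 Å in the final form. The guess of 1.70 Å for C4-H1 in the transition structure ended up 0.05 Å too long, and the forecast of 1.52 Å for Co1-H1 at the transition state proved 0.03 Å too long. In the starting form Co1-C4 is 2.27 Å, at the top of the barrier 2.15 Å, in the final form 2.24 Å. At the top of the barrier Co1-C3 is 2.08 Å, in the final form 1.96 Å. In the starting form C4-C3 is 1.36 Å, at the top of the barrier 1.40 Å, in the final form 1.50 Å. Co1-C2 moves from 1.76 Å through 1.77 Å at the top of the barrier to 1.80 Å. The angle C3-Co1-H1 is 88° at the top of the barrier, and the angle Co1-H1-C4 measures 86° at the top of the barrier.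

Now the energies. Barriers are counted from the starting form, in gas-phase electronic energy. The path passes through a saddle point 1.9 kcal/mol above the start. A single starting conformer lies behind the barrier. For the barrier the forecast stood at 5.0 kcal/mol, 3.1 kcal/mol too high. The end lies 10.7 kcal/mol below the start. For end minus start the guess stood at -6.0 kcal/mol, 4.7 kcal/mol too high. The profile also holds a return barrier of 12.6 kcal/mol. In one direction, forward or back, the barrier lies near the method's error. Electronic energies hold no zero-point energy, and a hydrogen moves in this step. Forms with the ligands rearranged were not computed. No other reactive group of the molecule was examined. Which carbon ends on cobalt was set by the drawing and not found by the calculation.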